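Two bonds have to be made in `C=CC[N+:1](=[CH2:9])[O-:2].CC/[CH:4]=[CH:6]/C=O>>C=CC[N:1]1[CH2:9][C@@H:6](C=O)[C@H:4](CC)[O:2]1`: C9-C6 and O2-C4. No bond has to break outright. C9-N1 drops to a single bond, and C6-C4 drops to a single bond.

Which atoms meet which? On the left stands a nitrone: N1 bears a formal plus charge, O2 a formal minus charge, and C9 is a methylene end joined to N1 by a double bond. These three atoms, C9, N1 and O2, are the unit that adds. On the right stands an unsaturated aldehyde, drawn trans across its carbon-carbon double bond: C4 carries the ethyl group and C6 carries the formyl group. As drawn, the methylene end C9 meets C6, the carbon with the formyl group, and the oxygen O2 meets C4, the carbon with the ethyl group.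

What does that build? The product `C=CC[N:1]1[CH2:9][C@@H:6](C=O)[C@H:4](CC)[O:2]1` has a five-membered ring that runs N1, C9, C6, C4, O2 and back to N1. The formal charges of the nitrone are gone. N1 now has three single bonds, to C9, to O2 and to the allyl group. C6 and C4 are neighbours in the ring, and each is a stereocentre as drawn.

What stays as it was? The allyl group on N1 keeps its terminal double bond, which bears no label. The formyl group keeps its carbon-oxygen double bond, and the ethyl group is carried along unchanged.

What shape does the step pass through? The optimised saddle point is endo, with the formyl group s-cis to the reacting double bond beside it, and at the saddle point the reacting atoms form a ring of five atoms.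

No structure was relaxed in a solvent: each number there rests on single points at the gas-phase geometries and is set against the gas phase; energies are electronic, at B3LYP-D3(BJ)/def2-SVP, the barrier counted from the complex of the two partners; 0.5 kcal/mol or less counts as about the same.

This saddle point has a barrier of 9.5 kcal/mol in the gas phase.

In the conductor-like model acetonitrile raises the barrier by 0.3 kcal/mol and toluene raises it by 0.2 kcal/mol: both count as about the same as in the gas phase.

In SMD acetonitrile raises the barrier by 0.1 kcal/mol and toluene raises it by 0.2 kcal/mol: both count as about the same as in the gas phase.

For each solvent the two continuum models, the conductor-like one and SMD, give barriers within 0.5 kcal/mol of each other.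

The charges are IAO charges.

The labelled atoms are C9, N1 and O2 of the nitrone and C4 and C6 of the aldehyde; at them C9-C6 and O2-C4 form, and C9-N1 and C6-C4 each drop to a single bond.

At the transition state the labelled atoms bear 0.31 e less charge, signs aside, than at the reactant end of the path.

Take 100 steps computed alike whose labelled atoms bear over 0.10 e less charge, signs aside, at the transition state: acetonitrile in the conductor-like model lowers the barrier in 31 of them, leaves it about the same in 38 and raises it in 31; this step is among the 38 with about the same barrier; in SMD acetonitrile leaves this step's barrier about the same.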